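`c1(-n2c(N)c([C:7](=O)[CH:4]3[CH2:8][CH2:1][N:9]([CH2:6][CH2:5]3)[C:2](=[O:3])c3ccno3)cn2)ccccc1`

The part that moves is the saturated ring C8-C1-N9-C6-C5-C4, and that ring is the answer to your question about what folds in this molecule. Here is the whole structure: `c1(-n2c(N)c([C:7](=O)[CH:4]3[CH2:8][CH2:1][N:9]([CH2:6][CH2:5]3)[C:2](=[O:3])c3ccno3)cn2)ccccc1`. Start at the ring and read outward. C4 and N9 lie across the ring from each other, with C5 and C6 along one side and C8 and C1 along the other. The step is a piperidine ring moving out of its chair. No bond forms or breaks along the way, and the start and the end share one drawing. Both geometries and energies stem from a neural network potential, OrbMol v2. Now look at what the ring carries. N9 is bonded to the carbonyl carbon C2, which holds O3 and an isoxazole ring, making N9 an amide nitrogen. C4 is bonded to the ketone carbon C7, and C7 leads to a pyrazole ring. That pyrazole has an amino group on the next carbon and a phenyl group on the ring nitrogen beside that carbon.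

The drawing leaves several questions open. Where does the ketone arm stand on the ring at the start? What shape does the ring take at the end? Does N9 stay flat while its neighbours fold, and does the amide stay flat at the top of the climb? What does the climb cost, and what does the end cost?

Take the shapes first. C7 on C4 is equatorial in the starting chair. The ring starts as a chair and ends as a boat-like form. The total of the bond angles around N9 goes from about 360° in the chair to 360° at the saddle point and to about 360° in the boat-like form. The departure from flat about N9-C2 measures about 10° at the transition state.

Now the energies. Barriers start from the first minimum, in gas-phase electronic energy, save where noted. Going from the chair to the saddle point takes a 7.0 kcal/mol barrier in electronic energy, alongside a barrier of 7.2 kcal/mol in free energy at 298 K, Grimme's treatment of low modes. The path was followed from a single initial conformer. The boat-like form faces a return barrier of 2.9 kcal/mol in electronic energy. The potential aims to copy ωB97M-V with def2-TZVPD. The second minimum sits 4.1 kcal/mol above the first in electronic energy. In free energy at 298 K the end lies at 3.8 kcal/mol against the start. Other ways out of this chair, and the other chair, were not computed.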